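`C=CC[N+:9](=[CH2:3])[O-:7].C[C:2]#[C:6]C>>C=CC[N:9]1[CH2:3][C:2](C)=[C:6](C)[O:7]1`

`c1ccc([N+:9](=[CH2:3])[O-:7])cc1.C[C:2]#[C:6]C>>C[C:2]1=[C:6](C)[O:7][N:9](c2ccccc2)[CH2:3]1`

Read from left to right, both reactions drawn here are of one class: each is a 1,3-dipolar cycloaddition of a nitrone to an alkyne.

Shared by the allyl member and the phenyl member are the alkyne and the reacting core of the nitrone. The alkyne is a chain of four carbons: C2 and C6 are joined by the triple bond, and each bears one methyl group. In the nitrone, N9 carries a formal positive charge and is double-bonded to the methylene carbon C3 and single-bonded to O7, which carries a formal negative charge. Two bonds form, C3-C2 and O7-C6, and they link the two ends of the nitrone's three-atom unit to the two alkyne carbons. No bond breaks outright. C3-N9 drops to a single bond, and C2-C6 stands as a double bond in the product. One group differs, and it sits on N9: the allyl member has a three-carbon chain there, attached through its methylene end and ending in a carbon-carbon double bond, and the phenyl member has a benzene ring, attached through one ring carbon. N9 takes part in neither new bond; it is directly bonded to C3 and O7, the atoms of the nitrone that do. Each product is a neutral five-membered ring of N9, C3, C2, C6 and O7.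

A barrier means, for both members, the height above the separated molecules; one set of geometries, from B3LYP-D3(BJ)/def2-SVP, serves both levels; at 1.0 kcal/mol or less a gap counts as too close to call; every barrier below is an electronic energy in the gas phase.

At B3LYP-D3(BJ)/def2-SVP the barrier is 10.1 kcal/mol for the allyl member and 7.4 kcal/mol for the phenyl member, a gap of 2.7 kcal/mol with the phenyl member as the lower.

At B3LYP-D3(BJ)/def2-TZVP the calculation gives 14.4 kcal/mol for the allyl member and 11.5 kcal/mol for the phenyl member; the gap is 2.9 kcal/mol, and the lower barrier is the phenyl member's.

From B3LYP-D3(BJ)/def2-SVP to B3LYP-D3(BJ)/def2-TZVP the allyl member's barrier moves by +4.3 kcal/mol and the phenyl member's by +4.1 kcal/mol: the gap (the phenyl member's barrier less the allyl member's) goes from -2.7 kcal/mol to -2.9 kcal/mol and so moves by 0.2 kcal/mol.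

Over 334 counted pairs, made of 339 reactions of this class, 4.8 kcal/mol is the median size of a barrier's move and 0.4 kcal/mol that of a gap's; eight of ten gaps move by 0.9 kcal/mol or less; among the 224 pairs with a called gap at B3LYP-D3(BJ)/def2-SVP the order is the same at B3LYP-D3(BJ)/def2-TZVP for 201, the other way round for none and too close to call for 23; this pair is one of those counted.

If a further pair of this class is in question, the gap at B3LYP-D3(BJ)/def2-TZVP is usually found within 0.9 kcal/mol of the gap at B3LYP-D3(BJ)/def2-SVP; a single barrier is another matter: its median move, 4.8 kcal/mol, is at least twice the gap's, 0.4 kcal/mol; how true either level is lies outside these numbers.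

Here the gap moves by 0.2 kcal/mol, which is within the allowance of 0.9 kcal/mol; and the order stands: the lower barrier is the phenyl member's at B3LYP-D3(BJ)/def2-SVP and at B3LYP-D3(BJ)/def2-TZVP.

How often such an estimate holds was counted on some computed cases of the class; for further cases it may hold less often.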